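What is the barrier of this step, and how does its value depend on the kind of energy and on the point from which it is counted?

In `CC(C)[C:1]#[N+:2][O-:5].c1coc([C:9]#[N:7])n1>>CC(C)[c:1]1[n:2][o:5][c:9](-c2ncco2)[n:7]1`, an isopropyl group sits on C1, the carbon of the nitrile oxide. C1 is triply bonded to N2, which bears a formal positive charge and carries O5, which bears a formal negative charge. In the partner, the cyano group, with C9 triply bonded to N7, stands on a five-membered ring, at the ring carbon between the ring oxygen and the ring nitrogen. Two bonds must form, C1-N7 and O5-C9. The atoms C1, N2, O5, C9 and N7 then make up a new five-membered ring, which holds the isopropyl group at C1 and the original ring at C9.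

The step drawn here, read from left to right, is a 1,3-dipolar cycloaddition of a nitrile oxide to a cyano group.

How high is the saddle point of this step, what becomes of that height as each term joins the energy, and what changes with the starting point of the count?

Here the level is ωB97M-V/def2-TZVP//B3LYP-D3(BJ)/def2-SVP in the gas phase, energies are told in electronic energy and a barrier is measured from the separated molecules, save where something else is named.

The bare electronic energy is the place to start, and the calculation finds an 11.6 kcal/mol barrier at ωB97M-V/def2-TZVP//B3LYP-D3(BJ)/def2-SVP in the gas phase, in electronic energy, above the separated molecules. Next comes zero-point energy, which gives the step a 12.2 kcal/mol barrier at ωB97M-V/def2-TZVP//B3LYP-D3(BJ)/def2-SVP in the gas phase, in electronic energy with zero-point energy, above the separated molecules. Enthalpy is the following term, with an 11.8 kcal/mol barrier at ωB97M-V/def2-TZVP//B3LYP-D3(BJ)/def2-SVP in the gas phase, in enthalpy, above the separated molecules.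

The free energy of activation is the difference in Gibbs free energy between the transition state and the chosen starting point, at a stated temperature and standard state. With harmonic vibrations the step has a 24.2 kcal/mol barrier at ωB97M-V/def2-TZVP//B3LYP-D3(BJ)/def2-SVP in the gas phase, in free energy (harmonic, 1 atm), above the separated molecules. At B3LYP-D3(BJ)/def2-SVP in the gas phase, free energy (harmonic, 1 atm) in place of electronic energy raises the barrier, counted from the separated molecules, by 12.6 kcal/mol. For the low modes, the treatment after Grimme gives a 25.4 kcal/mol barrier at ωB97M-V/def2-TZVP//B3LYP-D3(BJ)/def2-SVP in the gas phase, in free energy (low modes after Grimme, 1 atm), above the separated molecules. The standard state is the last item: the harmonic treatment at the other state has a 22.3 kcal/mol barrier at ωB97M-V/def2-TZVP//B3LYP-D3(BJ)/def2-SVP in the gas phase, in free energy (harmonic, 1 M), above the separated molecules, and the Grimme treatment there has a 23.5 kcal/mol barrier at ωB97M-V/def2-TZVP//B3LYP-D3(BJ)/def2-SVP in the gas phase, in free energy (low modes after Grimme, 1 M), above the separated molecules.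

All of these count from the separated molecules. The two partners can also meet in a complex, the minimum at the reactant end of the path, and this offers a second zero. The second zero gives an 18.3 kcal/mol barrier at ωB97M-V/def2-TZVP//B3LYP-D3(BJ)/def2-SVP in the gas phase, in electronic energy, above the complex of the two partners. That zero also gives a 19.7 kcal/mol barrier at ωB97M-V/def2-TZVP//B3LYP-D3(BJ)/def2-SVP in the gas phase, in free energy (low modes after Grimme, 1 M), above the complex of the two partners.

How far apart do the two zeros lie? Counted from the complex of the two partners the barrier in electronic energy at B3LYP-D3(BJ)/def2-SVP in the gas phase is 8.4 kcal/mol higher than counted from the separated molecules. The depth of the complex is no sharp number here: in a double-zeta basis close partners borrow each other's basis functions, and that lowers both the complex and the transition state by a few kcal/mol against the separated molecules.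

Where does the step lead? It ends at `CC(C)c1noc(-c2ncco2)n1`. The step has a reaction energy of -49.3 kcal/mol at B3LYP-D3(BJ)/def2-SVP in the gas phase, in electronic energy, between the minima at the two ends of the path. It also has a reaction energy of -55.0 kcal/mol at ωB97M-V/def2-TZVP//B3LYP-D3(BJ)/def2-SVP in the gas phase, in electronic energy, between the minima at the two ends of the path.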